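`[BH3-:7][NH3+:9].C/[N:8]=[CH:1]/c1ccoc1>>[BH2:7][NH2:9].C[NH:8][CH2:1]c1ccoc1`

`[BH3-:7][NH3+:9].C/[CH:1]=[N:8]/C>>[BH2:7][NH2:9].C[CH2:1][NH:8]C`

As drawn, from left to right, either reaction is a transfer of two hydrogens from an amine borane to an imine.

One change separates the two drawings: the group on C1 of the imine is a 3-furyl group in the 3-furyl member and a methyl group in the methyl member. That group is bonded directly to C1, the imine carbon, which is one of the reacting atoms. The 3-furyl group is a furan ring, made of carbon atoms and one oxygen atom, and the ring carbon bonded to C1 has no bond to that oxygen. The rest of the imine is shared: C1 carries one hydrogen, and N8 carries a methyl group. The amine borane is also the same in both members: boron B7 is bonded to nitrogen N9, with three hydrogens on each atom, a formal minus charge on boron and a formal plus charge on nitrogen. H7 is one of the boron hydrogens, and H9 is one of the nitrogen hydrogens. In both members, H9-N9 breaks and H9-N8 forms. B7-H7 breaks and H7-C1 forms. C1-N8 drops to a single bond. One product in both members is aminoborane, with B7 and N9 still bonded and two hydrogens left on each. The other product is a secondary amine with a methyl group on N8. C1 is now a methylene carbon, bearing the 3-furyl group in the 3-furyl member and a methyl group in the methyl member.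

All barriers here come from one level, B3LYP-D3(BJ)/def2-SVP, in the gas phase; a gap is called only where it is larger than 1.0 kcal/mol; one set of geometries, from B3LYP-D3(BJ)/def2-SVP, serves both kinds of energy, and the harmonic frequencies come from there too; the two barriers have the same kind of zero: the separated molecules; for the free energies every molecule counts as an ideal gas at 1 atm and 298.15 K; two freely moving molecules have become one body at the saddle point, which trades translation and rotation for vibration, and the free energy counts this trade where the electronic energy does not.

In electronic energy the barrier is 7.0 kcal/mol for the 3-furyl member and 5.2 kcal/mol for the methyl member; the methyl member's is the lower by 1.8 kcal/mol.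

The 3-furyl member's barrier stands at 16.0 kcal/mol and the methyl member's at 14.9 kcal/mol in free energy, a gap of 1.1 kcal/mol with the methyl member as the lower.

The 3-furyl member's barrier moves by +9.0 kcal/mol from electronic energy to free energy, the methyl member's by +9.7 kcal/mol: the gap (the methyl member's barrier less the 3-furyl member's) goes from -1.8 kcal/mol to -1.1 kcal/mol and so moves by 0.7 kcal/mol.

For the 77 pairs counted in this class, which 79 reactions make up, a barrier's move has a median size of 10.5 kcal/mol, a gap's move one of 0.6 kcal/mol, and eight of ten gaps move by no more than 1.1 kcal/mol; of the 45 pairs whose gap is called in electronic energy, the order in free energy is the same in 33, the reverse in none and too close to call in 12; this pair is among those counted.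

Should a further pair of this class come up, the gap in electronic energy stands for the gap in free energy, give or take 1.1 kcal/mol in eight cases of ten; the barriers themselves move at least twice as far: 10.5 kcal/mol in the median against 0.6 kcal/mol; what is counted is what the change of the kind of energy does to a pair's gap, not the error of the harmonic treatment.

Here the gap moves by 0.7 kcal/mol, which is within the allowance of 1.1 kcal/mol; and the order stands: the lower barrier is the methyl member's in electronic energy and in free energy.

How often such an estimate holds was counted on some computed cases of the class; for further cases it may hold less often.

Outside that comparison, on the same geometries, the more reliable ωB97M-V/def2-TZVP gives electronic barriers of 14.0 kcal/mol for the 3-furyl member and 12.7 kcal/mol for the methyl member.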